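Read from its structures, `C[S:1][O:5][C@@H:6](C)[C:7]#[C:4]C1CC1>>C[S@:1](=[O:5])[C:4](C1CC1)=[C:7]=[CH:6]C` places a methyl group on S1, a methyl group and a hydrogen on C6, and a cyclopropyl group on C4, while C7 carries no substituent of its own. The step drawn here, read from left to right, is a [2,3]-sigmatropic rearrangement of a propargylic sulfenate to an allenyl sulfoxide.

In the reactant, S1 holds a single bond to O5 and O5 a single bond to C6, a stereocentre drawn with a defined configuration. C6 is attached to C7, and a triple bond joins C7 to C4. S1 and C4 stand at the two ends of this chain and share no bond. C4-S1 forms and C6-O5 breaks. At the saddle point the reacting atoms form a ring of five atoms. The product is an allene: C7 is joined by double bonds to both C4 and C6, and O5-S1 rises to a double bond. S1 now bears the methyl group, O5 and C4, and is drawn as a stereocentre. C4 bears S1 and the cyclopropyl group, and C6 bears the methyl group and a hydrogen.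

Both barriers are electronic energies in the gas phase, counted from the reactant at its lowest located minimum, on geometries from B3LYP-D3(BJ)/def2-SVP. Between B3LYP-D3(BJ)/def2-SVP and B3LYP-D3(BJ)/def2-TZVP this step's barrier moves by -5.5 kcal/mol: from 20.9 kcal/mol to 15.4 kcal/mol. The 138 steps of its class computed alike show -5.2 kcal/mol in the median for that change, eight of ten between -6.1 kcal/mol and -4.3 kcal/mol: this step lies inside that span. Take the barrier at B3LYP-D3(BJ)/def2-SVP of a next step computed alike and add the median of its class; the barrier at B3LYP-D3(BJ)/def2-TZVP should lie within 0.9 kcal/mol of that: in eight of ten cases or more a counted step stayed within the allowance. The bare distance between this step's two barriers is 5.5 kcal/mol; after the median is added the sum, 15.7 kcal/mol, stands 0.3 kcal/mol away, within the allowance. This step is not among the 138 steps counted.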